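Start with what the drawing shows. The reactant `[H]/N=C\[C:3](O)=[C:2](\[CH:5]=C)[NH2:1]` has a carbon-carbon double bond between C2 and C3. C2 carries the amino nitrogen N1 and the vinyl group, which is attached through C5. C3 carries a hydroxyl group and the carbon of an imine group. In the product `[H]/N=C\[C:3](O)([CH:5]=C)[C-:2]=[NH2+:1]` the vinyl group has moved over: C3-C5 forms and C2-C5 breaks. C3 now has four single bonds, to the hydroxyl oxygen, to the imine carbon, to C5 and to C2. C2 is drawn with a negative formal charge and a double bond to N1, which carries the positive one. At the transition state C2, C3 and C5 form a three-membered ring, and N1 stands outside it.

What would one expect from the structures alone? The forecaster reasoned that trading a conjugated starting material for a charge-separated product should cost a great deal of energy. It reasoned that the transition state should therefore lie close to the product. The forecaster pictured C5 bridging the two carbons on its way across, and it expected the new bond to the receiving carbon to develop ahead of the loss of the old one. The forecaster thought the old bond would be kept until the electron pair left on C2 could be stabilised. It expected one continuous event with one barrier and nothing to stop at along the way. The forecaster argued that reaching the three-membered arrangement while giving up conjugation should make the barrier very high.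

Now to the path itself, from the reactant end. Two conventions apply: energies are given in electronic energy at B3LYP-D3(BJ)/def2-SVP in the gas phase, unless something else is named, and a barrier is counted from the minimum at the reactant end of the path, and bond orders are Wiberg bond orders in the IAO basis and charges are IAO charges.

The thing to watch is C5 and its distance to each of its two carbon neighbours. On the way up, 23% into the stretch of the path in which the bonds change, the electronic energy at B3LYP-D3(BJ)/def2-SVP in the gas phase stands at 62.3 kcal/mol above the minimum at the reactant end of the path; C3-C5 is 2.00 Å long (bond order 0.23), C2-C5 is 1.56 Å long (0.91).

Where does the top of the hill lie? The calculation finds the transition state comes at 45% of the stretch of the path in which the bonds change. On that position, the blind forecast that the transition state would be late does not hold: judged by how far the bond changes have come, the transition state is central.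

The height at that place is a barrier of 69.9 kcal/mol in electronic energy above the minimum at the reactant end of the path at B3LYP-D3(BJ)/def2-SVP in the gas phase. A single-point energy on the same geometry yields a barrier of 67.5 kcal/mol in electronic energy above the minimum at the reactant end of the path at ωB97M-V/def2-TZVP//B3LYP-D3(BJ)/def2-SVP in the gas phase. Against these numbers, the blind forecast of 55.0 kcal/mol for the barrier in electronic energy above the minimum at the reactant end of the path at B3LYP-D3(BJ)/def2-SVP in the gas phase was 14.9 kcal/mol too low.

Do the two bonds to C5 change together or one after the other? The computed midpoints can be set side by side: C3-C5 is half changed at 42% of the stretch of the path in which the bonds change, and C2-C5 is half changed at 53% of that stretch. As for the sequence, the blind forecast that C3-C5 would change before C2-C5 along the path has the numbers leaning in its favour: they put C3-C5 ahead, though not by enough on every measure for a firm call.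

Is there any pause on the way across? The forecast that the path would run in one stage holds: along the path the bonds change in one stage.

What remains is the product end, where the vinyl group has arrived on C3 and C2 keeps only N1 and C3 as neighbours. There, 100% into the stretch of the path in which the bonds change, the electronic energy at B3LYP-D3(BJ)/def2-SVP in the gas phase stands at 46.0 kcal/mol above the minimum at the reactant end of the path; C3-C5 is 1.54 Å long (bond order 0.92), C2-C5 is 2.21 Å long (0.08).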